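How high is the barrier of this step, when one saddle point can be quoted as several different numbers?

Let us begin with the drawing: `C[C:1](C)=[CH:5]F.O=[N+]([O-])c1cccc([C:9](=[O:10])[O:2][OH:3])c1>>C[C:1]1(C)[C@H:5](F)[O:3]1.O=[N+]([O-])c1cccc([C:9]([OH:10])=[O:2])c1`. C1 carries two methyl groups, and C5 carries a fluorine and a hydrogen, with a double bond between these two carbons. The other molecule has a nitro group on its ring. The same ring bears C9, which holds O10 as a double-bonded oxygen and a chain running through O2 and O3 to H3.

Now read what must change. C1-O3 and C5-O3 form, so a ring closes. O3-O2 breaks, O3-H3 breaks and H3-O10 forms. C1-C5 drops to a single bond, O2-C9 rises to a double bond, and C9-O10 drops to a single bond.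

The step drawn here, read from left to right, is an epoxidation of an alkene by a peracid (the Prilezhaev reaction).

The forecaster reasoned that the two methyl groups on C1 should lower the barrier. It reasoned that the fluorine on C5 should push back against them. The forecaster expected the nitro group to make the peracid a stronger electrophile, and that should lower the barrier further. The forecaster expected a barrier somewhat below that of simple alkenes. For the overall change, the forecaster reasoned that trading a carbon-carbon double bond and a weak oxygen-oxygen bond for carbon-oxygen bonds should release energy. It expected the new ring to take some of that back.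

Now to the calculation. What follows is electronic energy at ωB97M-V/def2-TZVP on geometries from B3LYP-D3(BJ)/def2-SVP in the gas phase, with each barrier counted from the separated molecules, wherever nothing else is named. The climb comes out as a barrier of 19.0 kcal/mol above the separated molecules, in electronic energy at ωB97M-V/def2-TZVP//B3LYP-D3(BJ)/def2-SVP in the gas phase. The blind forecast of 13.0 kcal/mol for the barrier in electronic energy above the separated molecules at ωB97M-V/def2-TZVP//B3LYP-D3(BJ)/def2-SVP in the gas phase was 6.0 kcal/mol too low.

The same saddle point also shows a barrier of 23.6 kcal/mol above the complex of the two partners, in electronic energy at ωB97M-V/def2-TZVP//B3LYP-D3(BJ)/def2-SVP in the gas phase. How far apart do the two zeros lie? Counted from the complex of the two partners the barrier in electronic energy at B3LYP-D3(BJ)/def2-SVP in the gas phase is 6.8 kcal/mol higher than counted from the separated molecules. The depth of the complex is no sharp number here: in a double-zeta basis close partners borrow each other's basis functions, and that lowers both the complex and the transition state by a few kcal/mol against the separated molecules.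

Next, keep the geometries and change the method. On the geometries optimised at B3LYP-D3(BJ)/def2-SVP, the saddle point's and those of the minima on both sides, the barrier in electronic energy above the separated molecules in the gas phase comes to 7.6 kcal/mol at B3LYP-D3(BJ)/def2-SVP, 20.8 kcal/mol at M06-2X/6-311+G(d,p), 23.0 kcal/mol at M06-2X/def2-TZVP and 19.0 kcal/mol at ωB97M-V/def2-TZVP. Then come the shifts. With B3LYP-D3(BJ)/def2-SVP as the reference, M06-2X/6-311+G(d,p)//B3LYP-D3(BJ)/def2-SVP gives a barrier, counted from the separated molecules, that is 13.2 kcal/mol higher, in electronic energy in the gas phase. Likewise, with B3LYP-D3(BJ)/def2-SVP as the reference, M06-2X/def2-TZVP//B3LYP-D3(BJ)/def2-SVP gives a barrier, counted from the separated molecules, that is 15.4 kcal/mol higher, in electronic energy in the gas phase.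

Where does the step lead? The path ends with a -64.0 kcal/mol reaction energy between the minima at the two ends of the path, in electronic energy at ωB97M-V/def2-TZVP//B3LYP-D3(BJ)/def2-SVP in the gas phase. The geometry's own method gives a -64.2 kcal/mol reaction energy between the minima at the two ends of the path, in electronic energy at B3LYP-D3(BJ)/def2-SVP in the gas phase. The step closes with a -59.0 kcal/mol reaction energy between the separate, relaxed molecules of the two sides, in electronic energy at ωB97M-V/def2-TZVP//B3LYP-D3(BJ)/def2-SVP in the gas phase. The blind forecast of -50.0 kcal/mol for the reaction energy in electronic energy between the separate, relaxed molecules of the two sides at ωB97M-V/def2-TZVP//B3LYP-D3(BJ)/def2-SVP in the gas phase was 9.0 kcal/mol too high.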